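The question is which bonds change in the step `CO[B:3](OC)[CH2:8][CH:7]=[CH2:1].C=C[CH:5]=[O:9]>>C=C[C@H:5]([CH2:1][CH:7]=[CH2:8])[O:9][B:3](OC)OC` and how high its barrier stands.

On the boron side, B3 carries two methoxy groups and an allyl group, bound through the methylene carbon C8. Next along that chain comes C7, and C7 is doubly bonded to the terminal methylene carbon C1. On the other side, C5 is the aldehyde carbon: it carries one hydrogen, a vinyl group and a double bond to O9.

The product shows where each atom ends up. C5 now bears four different groups: its hydrogen, the vinyl group, O9 and the methylene carbon C1, so C5 is a stereocentre. O9 now links C5 to B3. B3 still has three neighbours, but all three are oxygen atoms: the two of the methoxy groups and O9. C8 has no boron neighbour in the product: it stands as a terminal methylene carbon, doubly bonded to C7, and C7 is joined by a single bond to C1. Read as plain structures, an allyl group sits on boron on the left and on C5 on the right, but the labels show that it has changed ends: it was bound through C8 and is bound through C1.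

The changes can now be listed. C1-C5 forms, B3-O9 forms and C8-B3 breaks. C7-C8 rises to a double bond, C1-C7 drops to a single bond and O9-C5 drops to a single bond. The vinyl group on C5 and the two methoxy groups pass through unchanged. The transition state is a boat: at the saddle point the reacting atoms B3, O9, C5, C1, C7 and C8 form a ring of six atoms. Going round that ring, each neighbouring pair is one of the six bonds just named.

Each number in a solvent rests on single points at the gas-phase geometries, in electronic energy at B3LYP-D3(BJ)/def2-SVP, and is set against the gas phase; the barrier is counted from the complex of the two partners; up to 0.5 kcal/mol counts as about the same. The calculation finds a barrier of 11.8 kcal/mol in the gas phase. In the conductor-like model acetonitrile raises the barrier by 1.2 kcal/mol and toluene raises it by 0.7 kcal/mol. In SMD acetonitrile raises the barrier by 1.1 kcal/mol and toluene raises it by 0.7 kcal/mol. Which of the two continuum models is used, the conductor-like one or SMD, moves the barrier by no more than 0.5 kcal/mol for either solvent. The charges are IAO charges. The labelled atoms as drawn are C1, B3, C5, C7, C8 and O9: C1-C5 forms, B3-O9 forms, C8-B3 breaks, C7-C8 rises to a double bond, C1-C7 drops to a single bond and O9-C5 drops to a single bond. The labelled atoms bear 0.19 e less charge, whatever its sign, at the transition state than at the reactant end of the path. Of every 100 steps computed alike whose labelled atoms bear over 0.10 e less charge, signs aside, at the transition state, acetonitrile in the conductor-like model lowers the barrier in 31, leaves it about the same in 36 and raises it in 33: this step is one of the 33 with the higher barrier; in SMD acetonitrile raises this step's barrier.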